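`O=[C:1]1[O:6][C@@H:11]2[CH:5]=[CH:4][C@@:2]1(Cl)[C:10](c1ccco1)=[CH:9]2>>O=[C:1]=[O:6].Cl[c:2]1[cH:4][cH:5][cH:11][cH:9][c:10]1-c1ccco1`

`O=[C:1]1[O:6][C@H:11]2[CH:5]=[CH:4][C@:2]1(C(F)(F)F)[C:10](c1ccco1)=[CH:9]2>>O=[C:1]=[O:6].FC(F)(F)[c:2]1[cH:4][cH:5][cH:11][cH:9][c:10]1-c1ccco1`

Each of the two reactions drawn here, read from left to right, is a retro-Diels-Alder loss of carbon dioxide from the bicyclic adduct of a 2-pyrone and an alkyne.

The chloro member and the trifluoromethyl member share one skeleton, a bicyclic lactone with C2 and C11 as its bridgehead carbons. Three bridges of two atoms each run between these bridgeheads. The lactone bridge consists of the carbonyl carbon C1 and the ring oxygen O6, with C1 bonded to C2 and O6 bonded to C11. Another bridge is the double bond C4-C5, with C4 on C2 and C5 on C11. The remaining bridge is the double bond C10-C9, with C10 on C2 and C9 on C11. In both members C10 carries a furan ring, bonded through the carbon next to the furan oxygen. Two bonds break in each reaction, C2-C1 and C11-O6, and no bond forms between atoms that were apart. The one group that changes is the substituent on C2: a chlorine atom in the chloro member, a trifluoromethyl group in the trifluoromethyl member. This group stands directly on a reacting atom, the bridgehead that gives up the C2-C1 bond, and next to C10. O6-C1 rises to a double bond, and C1 leaves with its two oxygens as carbon dioxide. The carbons C2, C4, C5, C11, C9 and C10 remain as a benzene ring, in which C2 keeps the varied group and C10 keeps the furan ring.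

A barrier means, for both members, the height above the reactant at its lowest located minimum; one set of geometries, from B3LYP-D3(BJ)/def2-SVP, serves both kinds of energy, and the harmonic frequencies come from there too; every barrier below is computed at B3LYP-D3(BJ)/def2-SVP in the gas phase; two barriers that lie 1.0 kcal/mol or less apart count as too close to call; for the free energies every molecule counts as an ideal gas at 1 atm and 298.15 K.

The chloro member's barrier stands at 12.5 kcal/mol and the trifluoromethyl member's at 13.5 kcal/mol in electronic energy: the two lie 1.0 kcal/mol apart, too close to call.

The chloro member comes to a barrier of 10.6 kcal/mol in free energy, the trifluoromethyl member to one of 11.8 kcal/mol; the chloro member's is the lower by 1.2 kcal/mol.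

Going from electronic energy to free energy, the barrier of the chloro member moves by -1.9 kcal/mol, that of the trifluoromethyl member by -1.7 kcal/mol; the trifluoromethyl member's barrier less the chloro member's makes a gap of +1.0 kcal/mol before the change and of +1.2 kcal/mol after, a move of 0.2 kcal/mol.

For the 329 pairs counted in this class, which 247 reactions make up, by size, the median move is 1.9 kcal/mol for a barrier and 0.2 kcal/mol for a gap, and eight gaps of ten move by 0.4 kcal/mol or less; the order that is called in electronic energy, in 129 pairs, stands in free energy in 103, is turned round in none and is too close to call in 26; this pair is among those counted.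

Should a further pair of this class come up, the gap in electronic energy carries over to free energy as it is, within 0.4 kcal/mol in eight cases of ten; a barrier by itself moves by 1.9 kcal/mol in the median, at least twice as far as a gap (0.2 kcal/mol); these numbers are on the change of the kind of energy alone, not on how true the harmonic treatment is.

This pair's own move of the gap, 0.2 kcal/mol, lies within the 0.4 kcal/mol that covers eight cases of ten; in electronic energy the two are too close to call; in free energy the chloro member has the lower barrier.

How often such an estimate holds was counted on some computed cases of the class; for further cases it may hold less often.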